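Take the reaction as drawn, and read the groups at its reacting atoms off the structures: `CC(C)(C1CC1)[C:3]#[CH:2].C1CO[BH:1]O1>>CC(C)(C1CC1)[C:3](=[CH2:2])[B:1]1OCCO1`. As drawn, from left to right, this step is a hydroboration of an alkyne by a free monomeric borane, boron and hydrogen adding to one side over four centres. What sits on the left? You have the alkyne `[CH:2]#[C:3]C(C)(C)C1CC1`, whose triple bond joins C2 and C3. C2 is the end of the chain and carries one hydrogen. C3 carries a carbon that bears two methyl groups and a cyclopropyl ring. The partner is the borane `[BH:1]1OCCO1`. That molecule is a five-membered ring, running boron, oxygen, carbon, carbon, oxygen. What does the boron hold besides its ring oxygens? B1 has one further atom, the hydrogen H1. And on the right? There you find one molecule, the alkene `[CH2:2]=[C:3]([B:1]1OCCO1)C(C)(C)C1CC1`. Which bonds are new? C3-B1 forms, and C2-H1 forms. Which bond is gone? B1-H1 breaks, and H1 passes from B1 to C2. The bond C3-C2, triple on the left, is drawn double on the right. C2 is now a methylene end with two hydrogens, the former H1 among them. In the product, C3 bonds to B1, to C2 and to the carbon with the methyl groups.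

By reaction energy is meant the difference between the separate, relaxed molecules of the two sides; all energies are electronic energies in the gas phase; one set of geometries, optimised at B3LYP-D3(BJ)/def2-SVP, serves both levels. For this step the calculation gives a reaction energy of -42.4 kcal/mol at B3LYP/def2-SVP and of -49.1 kcal/mol at B3LYP-D3(BJ)/def2-SVP; that is a shift of -6.7 kcal/mol. For this class (155 counted steps), the median shift is -5.3 kcal/mol and eight of ten fall between -7.7 kcal/mol and -4.1 kcal/mol; this step is among those counted and lies inside that span. As to a further step of the class, the class's rule gives that step's reaction energy at B3LYP-D3(BJ)/def2-SVP as the one at B3LYP/def2-SVP less 5.3 kcal/mol, allowing 2.4 kcal/mol (how far that span reaches from its median); the margin is on the shift between the two levels alone, not on how accurate either level is. For this step the rule yields -42.4 kcal/mol less 5.3 kcal/mol, that is -47.7 kcal/mol, against -49.1 kcal/mol at B3LYP-D3(BJ)/def2-SVP; the two values lie 1.4 kcal/mol apart, inside the margin; if the 5.3 kcal/mol is left out, the gap comes to 6.7 kcal/mol.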